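How far off was a forecast of this step made from the structures alone?

Let us begin with what the forecaster could see, and what not: the drawn structures and the list of bonds that change were in view, and no number of the calculation was. The reaction as drawn is `C/[N:7]=[N+:5](\C)[N-:2]C(=O)C(F)(F)F.FC(F)[C:9]#[CH:8]>>C[N:7]1[N:5](C)[N:2](C(=O)C(F)(F)F)[CH:8]=[C:9]1C(F)F`. The step drawn here, read from left to right, is a 1,3-dipolar cycloaddition of an azimine to an alkyne. Partner A is `C/[N:7]=[N+:5](\C)[N-:2]C(=O)C(F)(F)F`, which bears N2, N5 and N7, and partner B is `[CH:8]#[C:9]C(F)F`, which bears C8 and C9.

Read the drawing atom by atom. N2 carries the trifluoroacetyl group and a formal negative charge. N5 sits in the middle with a methyl group and a formal positive charge, and N7 at the other end carries a methyl group. In partner B, C8 is the terminal carbon with its hydrogen, and C9 bears the difluoromethyl group. Two bonds form, N7-C9 and N2-C8, and the product has a five-membered ring. N7-N5 drops to a single bond, and the triple bond C9-C8 drops to a double bond.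

The forecaster reasoned that the trifluoroacetyl group would spread the negative charge of N2 into its carbonyl. It reasoned that N2 should therefore be the more polarizable end and should pair with the open terminal C8. The forecaster judged N7 to be the weaker donor. It expected N7 to reach toward the substituted C9. The forecaster expected N2-C8 to be the shorter forming bond at the transition state and N7-C9 to be stretched by contact with the difluoromethyl group. The forecaster reasoned that bending the azimine toward the alkyne should not cost much and that the fluorinated alkyne should be activated. The forecaster reasoned from this to a figure for the free-energy barrier above the complex. It pictured the alkyne as only partly bent and the transition state as central.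

Now to the calculation, starting with its conventions. The level is ωB97M-V/def2-TZVP//B3LYP-D3(BJ)/def2-SVP in the gas phase and the energies are given in free energy (low modes after Grimme, 1 M), unless something else is named; a barrier is counted from the complex of the two partners. The path runs in one stage.

Distorting the partners and letting them interact are the two parts of the climb in electronic energy. The 10.8 kcal/mol of electronic energy to distort partner A, the 10.4 kcal/mol of electronic energy to distort partner B and the electronic interaction energy of -18.5 kcal/mol between them add up to the barrier of 2.7 kcal/mol in electronic energy above the separated molecules at B3LYP-D3(BJ)/def2-SVP in the gas phase. Next comes a barrier of 17.6 kcal/mol in free energy (low modes after Grimme, 1 M) above the complex of the two partners at ωB97M-V/def2-TZVP//B3LYP-D3(BJ)/def2-SVP in the gas phase. The blind forecast of 22.0 kcal/mol for the barrier in free energy (low modes after Grimme, 1 M) above the complex of the two partners at ωB97M-V/def2-TZVP//B3LYP-D3(BJ)/def2-SVP in the gas phase was 4.4 kcal/mol too high. For the whole step, the calculation gives a -46.6 kcal/mol reaction energy in free energy (low modes after Grimme, 1 M) between the minima at the two ends of the path at ωB97M-V/def2-TZVP//B3LYP-D3(BJ)/def2-SVP in the gas phase.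

Now the geometry of the saddle point. The optimised structure has N7-C9 measuring 2.19 Å at the transition state. The forecast of 2.35 Å for N7-C9 was 0.16 Å too long. The other forming bond shows N2-C8 measuring 2.09 Å. The forecast of 2.15 Å for N2-C8 was 0.06 Å too long, which counts as a hit. For scale, the path ends with N7-C9 measuring 1.40 Å at the product end of the path and N2-C8 measuring 1.42 Å.

How far have the bonds come at that point? By bond order is meant the Wiberg bond order in the IAO basis, by charge the IAO charge, at B3LYP-D3(BJ)/def2-SVP. The forming bonds stand at an N7-C9 bond order of 0.32 at the transition state and an N2-C8 bond order of 0.34. N7-C9 has covered 29% of the way to its product bond order, and N2-C8 has covered 33% of the way to its product bond order. The bonds of the old framework show an N7-N5 bond order of 1.37, an N5-N2 bond order of 1.22 and a C9-C8 bond order of 2.46. The two forming bonds have made 31% of their change in bond order on average, and the calculation gives a synchronicity of 0.94 at the transition state. The blind forecast that the transition state would be central does not hold: the transition state is early.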